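How does the rearrangement `C1CCC([CH2:5][N+:4]#[C-:9])C1>>C1CCC([CH2:5][C:9]#[N:4])C1` come about, and how far does its barrier differ from one setting to the next?

Two bonds have to change: C5-C9 forms and C5-N4 breaks. Let us walk along the chain on the left side of the arrow. It starts at a cyclopentane ring of five carbons. One ring carbon bears the methylene carbon C5, and C5 carries the nitrogen N4. N4 is joined by a triple bond to the terminal carbon C9, which ends the chain. Formal charges stand on those two atoms as drawn: plus on N4, minus on C9, in an isocyano group that is neutral as a whole.

Now the right side. The ring and the methylene group are drawn as they were, with C5 still holding its two hydrogens. The chain now runs from C5 to C9 and ends at N4, and those last two atoms are still joined by a triple bond. The formal charges have gone, and the group is a neutral cyano group.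

Count the neighbours and you can see the whole change. On the left C9 has one neighbour, N4; on the right it has two, C5 and N4. N4 goes the opposite way: two neighbours on the left, C5 and C9, and one on the right, C9. Neither atom carries a hydrogen on either side. Nothing is added and nothing is taken away, so the arrow joins two isomers, and the two-atom group turns end for end on C5. No other atom in the drawing changes its neighbours. One saddle point connects the two ends of this path, and its height is what you asked about.

Each number in a solvent rests on single points at the gas-phase geometries, in electronic energy at B3LYP-D3(BJ)/def2-SVP, and is set against the gas phase; the barrier is counted from the minimum at the reactant end of the path; up to 0.5 kcal/mol counts as about the same. For this step the calculation finds a barrier of 43.6 kcal/mol in the gas phase. With the conductor-like model, acetonitrile raises the barrier by 0.3 kcal/mol; toluene raises it by 0.1 kcal/mol: both count as about the same as in the gas phase. With SMD, acetonitrile lowers the barrier by 0.1 kcal/mol; toluene leaves it unchanged to the tenth of a kcal/mol: both count as about the same as in the gas phase. The conductor-like model and SMD lie within 0.5 kcal/mol of each other in the barrier, for each solvent. Charges are IAO charges. The labelled atoms are the methylene carbon C5, the nitrogen N4 and the terminal carbon C9 of the isocyano group, and at them C5-C9 forms and C5-N4 breaks. At the transition state the labelled atoms bear about as much charge, signs aside, as at the reactant end of the path. In every 100 steps computed alike whose labelled atoms bear about as much charge, signs aside, at the transition state, acetonitrile in the conductor-like model lowers the barrier in 51, raises it in 16 and leaves it about the same in 33: this step belongs to the 33 with about the same barrier; in SMD acetonitrile leaves this step's barrier about the same.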